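`C/[CH:4]=[CH:8]/[CH:9]=[CH:2]/CO.C[C:5]#[C:1]C#N>>C[C@H:4]1[CH:8]=[CH:9][C@@H:2](CO)[C:5](C)=[C:1]1C#N`

`CO/[CH:2]=[CH:9]/[CH:8]=[CH:4]/C.C[C:5]#[C:1]C#N>>CO[C@@H:2]1[CH:9]=[CH:8][C@H:4](C)[C:1](C#N)=[C:5]1C`

Read from left to right, both reactions drawn here are of one class: each is a Diels-Alder reaction with an alkyne as the dienophile.

Same in both: the alkyne. Its triple bond is C1-C5, with a cyano group on C1 and a methyl group on C5. Same again: the diene skeleton, a four-carbon chain C4, C8, C9, C2 with double bonds at C4-C8 and C9-C2, both drawn trans, a single bond at C8-C9 and a methyl group on C4.

Two bonds form, C4-C1 and C2-C5, and none breaks. C4-C8 drops to a single bond. C9-C2 drops to a single bond. C8-C9 rises to a double bond. C1-C5 is triple in the alkyne and double in the product.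

The one group that changes is the substituent on C2. The hydroxymethyl member has a hydroxymethyl group there, bonded through its methylene carbon. The methoxy member has a methoxy group there, bonded through its oxygen. Either way the group sits directly on a reacting atom, the one that takes the new bond to C5.

Each product is a cyclohexadiene, with a ring of six carbons: C4, C8, C9, C2, C5, C1. Its double bonds are C8-C9 and C1-C5. C2 keeps its group and C4 its methyl group.

One set of geometries, from B3LYP-D3(BJ)/def2-SVP, serves both levels; the zero of both barriers is the separated molecules; the barriers are given in electronic energy, in the gas phase; no lower barrier is named where the two lie within 1.0 kcal/mol.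

The barriers at B3LYP-D3(BJ)/def2-SVP are 16.1 kcal/mol for the hydroxymethyl member and 15.8 kcal/mol for the methoxy member; at 0.3 kcal/mol apart the two are too close to call.

At ωB97M-V/def2-TZVP the barrier is 23.1 kcal/mol for the hydroxymethyl member and 21.9 kcal/mol for the methoxy member: the two lie 1.2 kcal/mol apart, and the methoxy member has the lower barrier.

The change from B3LYP-D3(BJ)/def2-SVP to ωB97M-V/def2-TZVP moves the hydroxymethyl member's barrier by +7.0 kcal/mol and the methoxy member's by +6.1 kcal/mol: the gap (the methoxy member's barrier less the hydroxymethyl member's) goes from -0.3 kcal/mol to -1.2 kcal/mol and so moves by 0.9 kcal/mol.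

Across 97 counted pairs of 133 reactions in this class, 5.7 kcal/mol is the median size of a barrier's move and 0.5 kcal/mol that of a gap's; eight of ten gaps move by 0.9 kcal/mol or less; taken over the 62 pairs whose gap is called at B3LYP-D3(BJ)/def2-SVP: the same order at ωB97M-V/def2-TZVP in 50, the other order in 1, too close to call in 11; the class's count takes in this pair too.

If a further pair of this class is in question, the gap at B3LYP-D3(BJ)/def2-SVP carries over to ωB97M-V/def2-TZVP as it is, within 0.9 kcal/mol in eight cases of ten; the barriers themselves move at least twice as far: 5.7 kcal/mol in the median against 0.5 kcal/mol; none of these numbers says how accurate either level is.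

Here the gap moves by 0.9 kcal/mol, which is within the allowance of 0.9 kcal/mol; the order of the two is too close to call at B3LYP-D3(BJ)/def2-SVP and called at ωB97M-V/def2-TZVP, with the methoxy member the lower.

How often such an estimate holds was counted on some computed cases of the class; for further cases it may hold less often.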